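Start with what the drawing gives you. In `Br[C:4](=[CH2:9])[CH:6]=[O:3]`, C4 carries a bromine, a double bond to the methylene carbon C9 and a link to C6, and C6 is doubly bonded to O3. In `C[C:2](c1ccc(F)cc1)=[CH2:8]`, C2 carries a methyl group, a para-fluorophenyl ring and a double bond to the methylene carbon C8. The full step, as drawn, is `Br[C:4](=[CH2:9])[CH:6]=[O:3].C[C:2](c1ccc(F)cc1)=[CH2:8]>>C[C@:2]1(c2ccc(F)cc2)[CH2:9][C:4](Br)=[CH:6][O:3][CH2:8]1`. As drawn, from left to right, this step is a hetero-Diels-Alder reaction of a heterodiene with an alkene.

Which bonds change? Two bonds form, C9-C2 and O3-C8, and they close a six-membered ring that holds O3. C4-C6 rises to a double bond. C9-C4 drops to a single bond, C6-O3 drops to a single bond, and C2-C8 drops to a single bond.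

What would you expect from these structures? One would expect C9-C2 to change before O3-C8. The forecaster reasoned that C9 was the most electrophilic site of the bromine-bearing partner. It expected negative charge to spread over C4, C6 and O3 as that bond formed. It mistakenly placed the positive charge on C2, the benzylic tertiary centre with its methyl and aryl group, though forming C9-C2 first would leave that charge on C8. The oxygen would then swing toward C8 to close the ring. The path should have a single stage, with the ring closing directly once C9-C2 was substantially made. The transition state should sit centrally, with C9-C2 partly formed and O3-C8 still long. The forecaster reasoned that the complex of the two partners would be bound somewhat tightly, and it expected a moderate barrier from that complex.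

Now turn to the calculation. Two conventions apply from here on: the level is B3LYP-D3(BJ)/def2-SVP in the gas phase, the energies are given in electronic energy and a barrier is counted from the complex of the two partners, unless something else is named. By bond order is meant the Wiberg bond order in the IAO basis.

Where does the transition state lie? The transition state is reached at 51% of the stretch of the path in which the bonds change. Now watch C9-C2 and O3-C8: at 50% of the stretch of the path in which the bonds change, the electronic energy at B3LYP-D3(BJ)/def2-SVP in the gas phase is 26.8 kcal/mol above the complex of the two partners, with C9-C2 at 2.14 Å (bond order 0.40), O3-C8 at 2.02 Å (0.38). As for the position of the transition state, the blind forecast that the transition state would be central holds: early or late is judged here by the bond orders: on average the two forming bonds have come 43% of their way at the transition state (early under 40%, late over 60%), which makes it central; the place on the way, in per cent of the stretch, is a second measure.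

How high is the barrier? Here the calculation gives a 31.5 kcal/mol barrier in electronic energy above the complex of the two partners at ωB97M-V/def2-TZVP//B3LYP-D3(BJ)/def2-SVP in the gas phase, and beside it stands a 26.8 kcal/mol barrier in electronic energy above the complex of the two partners at B3LYP-D3(BJ)/def2-SVP in the gas phase. The blind forecast of 21.0 kcal/mol for the barrier in electronic energy above the complex of the two partners at B3LYP-D3(BJ)/def2-SVP in the gas phase came out 5.8 kcal/mol too low.

Do the two new bonds change together or one after the other? The blind forecast that C9-C2 would change before O3-C8 along the path does not hold: along the path C9-C2 and O3-C8 change together. C9-C2 reaches half of its change at 55% of the stretch of the path in which the bonds change, and O3-C8 reaches half of its change at 56% of that stretch. The blind forecast that the path would run in one stage holds: the path has a single stage.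

Follow C9-C2 and O3-C8 once more: at 96% of the stretch of the path in which the bonds change, the electronic energy at B3LYP-D3(BJ)/def2-SVP in the gas phase is 1.9 kcal/mol below the complex of the two partners, with C9-C2 at 1.65 Å (bond order 0.90), O3-C8 at 1.58 Å (0.87). The path goes on beyond the point at 96% of that stretch: the energy there is still 18.1 kcal/mol above the minimum at the product end of the path. The whole step has a reaction energy of -20.0 kcal/mol in electronic energy between the minima at the two ends of the path at B3LYP-D3(BJ)/def2-SVP in the gas phase.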